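I begin with what is drawn. One reactant is `O=CO`, labelled `O[CH:1]=[O:8]`. Its carbon C1 carries a hydrogen, a hydroxyl group and the doubly bonded oxygen O8. The other reactant is `C=C(C)C(C)O`, labelled `C=C(C)[CH:3]([OH:4])[CH3:9]`. Its carbon C3 carries the hydroxyl oxygen O4 with H4, the methyl carbon C9 and an isopropenyl group.

Now the products, `C=C(C)[CH:3]=[O:4]` and `[CH3:9][CH:1](O)[OH:8]`. I compare the drawings. C1-C9 forms. O8-H4 forms. C9-C3 breaks. H4-O4 breaks. C3-O4 rises to a double bond. C1-O8 drops to a single bond. The methyl group and the hydrogen stand on one molecule in the reactants and on the other in the products. The reacting atoms C1, C9, C3, O4, H4 and O8 close a ring of six at the saddle point.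

What would one expect without numbers? The forecaster reasoned that a methyl carbon shared between two carbons should bind poorly to both. It thought the analogous hydride shift costly enough, and it expected the methyl version to cost a good deal beyond that. The forecaster judged that the isopropenyl group on C3 should ease the climb somewhat. For the hydrogen, the forecaster argued that O8 should turn basic as C9 attaches to C1, while O4 should keep only a weak grip on H4. It therefore expected H4 to lie mainly on O8, with H4-O4 stretched and O8-H4 close to a finished bond. It also expected O8-H4 to be slightly further along than H4-O4.

The energies are electronic energies at B3LYP-D3/TZVP in the gas phase, each side as the set optimised it, each molecule on its own: the energies and the saddle point come from the RGD1 data set, which assigned the saddle point to this reaction with a trained classifier and reports no path followed from it at a DFT level. Ours are the bond orders (Wiberg, IAO basis) and the IAO charges, at B3LYP-D3(BJ)/def2-SVP on the set's geometries.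

I look at the carbon side of the ring. The optimised saddle point has C1-C9 at 2.26 Å at the transition state and C9-C3 at 2.49 Å. How far has each come? C1-C9 has made 39% of its change in bond order, and C9-C3 has made 70% of its change in bond order. I commit to that: at the transition state, C9-C3 is further along than C1-C9.

Now the hydrogen. The calculation places O8-H4 at 1.32 Å at the transition state and H4-O4 at 1.11 Å. For the new bond to oxygen, the forecast of 1.09 Å for O8-H4 came out 0.23 Å too short. The forecast of 1.40 Å for H4-O4 came out 0.29 Å too long. On the comparison of these two bonds: the blind forecast that O8-H4 would be further along than H4-O4 at the transition state stays open: the calculation does not settle it.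

Where does the saddle point stand overall? On average the four forming and breaking bonds stand at 47% of their change in bond order at the transition state, and this is a central transition state.

Only now the energies. The climb comes out as a barrier of 61.3 kcal/mol above the separate reactants. As to that height, the blind forecast of 80.0 kcal/mol for the barrier came out 18.7 kcal/mol too high. Setting the two sides against each other gives a reaction energy of 5.3 kcal/mol. For the way back I note a reverse barrier above the separate products that comes to 56.0 kcal/mol. A second calculation, at the more reliable ωB97M-V/def2-TZVP//B3LYP-D3(BJ)/def2-SVP and with each molecule at its lowest located minimum, gives this step a forward barrier of 75.1 kcal/mol.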